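`C/[N:9]=[CH:3]/[CH:8]=[C:2](/c1ccc(C#N)cc1)[CH3:4]>>C[NH:9]/[CH:3]=[CH:8]\[C:2](c1ccc(C#N)cc1)=[CH2:4]`

`C/[N:9]=[CH:3]/[CH:8]=[C:2](/c1cccc([N+](=O)[O-])c1)[CH3:4]>>C[NH:9]/[CH:3]=[CH:8]\[C:2](c1cccc([N+](=O)[O-])c1)=[CH2:4]`

The two reactions drawn here belong to one class: read from left to right, each is a [1,5] sigmatropic shift of hydrogen from a methyl group, cis to the imine carbon and facing the lone pair of nitrogen, to the nitrogen of a 1-azadiene, giving a dienamine.

The 4-cyanophenyl member and the 3-nitrophenyl member differ in one group, the aryl ring bonded to C2. In the 4-cyanophenyl member a cyano group stands para to the ring carbon attached to C2; in the 3-nitrophenyl member a nitro group stands meta to that ring carbon. Each reactant holds a chain of five heavy atoms, N9, C3, C8, C2 and C4, with a methyl group on N9. N9 is doubly bonded to C3, C3 is singly bonded to C8, C8 is doubly bonded to C2, and C2 carries the aryl ring and the methyl carbon C4, which holds H4. In both reactions the H4-N9 bond forms and the H4-C4 bond breaks. Along the chain, C3-N9 drops to a single bond, C8-C3 rises to a double bond, C2-C8 drops to a single bond and C4-C2 rises to a double bond. C2 is the end of neither the bond that forms nor the bond that breaks; it stands next to C4, the atom that parts with H4, and three bonds from N9. The cyano and nitro groups stand further off, on the ring. Each product is a dienamine, with N9 a secondary amine nitrogen and C4 a methylene end.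

The energies in both media rest on the geometries optimised in the gas phase; which barrier is the lower is said only for gaps over 1.0 kcal/mol; the two barriers have the same kind of zero: the reactant at its lowest located minimum; the kind of energy and the level stay the same throughout: electronic energy, at B3LYP-D3(BJ)/def2-SVP. In the gas phase, the 4-cyanophenyl member has a barrier of 25.2 kcal/mol and the 3-nitrophenyl member one of 24.2 kcal/mol; at 1.0 kcal/mol apart the two are too close to call. The barriers in a conductor-like polarizable continuum model of acetonitrile are 26.9 kcal/mol for the 4-cyanophenyl member and 24.7 kcal/mol for the 3-nitrophenyl member; between the two lies a gap of 2.2 kcal/mol, the 3-nitrophenyl member being the lower. Set against the gas phase, the conductor-like model of acetonitrile moves the 4-cyanophenyl member's barrier by +1.7 kcal/mol and the 3-nitrophenyl member's by +0.5 kcal/mol; the gap between the two, counted as the 3-nitrophenyl member's barrier less the 4-cyanophenyl member's, changes from -1.0 kcal/mol to -2.2 kcal/mol, by 1.2 kcal/mol. For the 163 pairs counted in this class, which 135 reactions make up, the median size of a barrier's move is 0.5 kcal/mol, that of a gap's move 0.4 kcal/mol; 1.0 kcal/mol or less is the move of eight gaps in ten; taken over the 91 pairs whose gap is called in the gas phase: the same order in the conductor-like model of acetonitrile in 85, the other order in none, too close to call in 6; the class's count takes in this pair too. Turning to a further pair of the class, carry the gap over from the gas phase to the conductor-like model of acetonitrile unchanged and allow 1.0 kcal/mol, which covers eight cases of ten; the barriers themselves move somewhat further: 0.5 kcal/mol in the median against 0.4 kcal/mol, less than twice as far; these numbers are on the change of medium alone, not on how true the continuum model is. This pair's gap moves by 1.2 kcal/mol, beyond the allowance of 1.0 kcal/mol; the order of the two is too close to call in the gas phase and called in the conductor-like model of acetonitrile, with the 3-nitrophenyl member the lower.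

How often such an estimate holds was counted on some computed cases of the class; for further cases it may hold less often.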